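Let us start with what sits on the reacting atoms. In `[CH:2]#[C:8]CC1OCCO1` the terminal alkyne carbon, C2, carries one hydrogen. The inner alkyne carbon, C8, carries a methylene group, and that methylene is joined to a five-membered ring with two oxygens in it. In `[BH:4]1OCCO1` the boron, B4, is bound to two oxygens of its own five-membered ring and to the hydrogen H4.

Written out, the step is `C1COC(C[C:8]#[CH:2])O1.C1CO[BH:4]O1>>C1COC(C/[CH:8]=[CH:2]/[B:4]2OCCO2)O1`.

As drawn, from left to right, this step is a hydroboration of an alkyne by a free monomeric borane, boron and hydrogen adding to one side over four centres.

Reading the two sides, we see that C2-B4 forms, C8-H4 forms and B4-H4 breaks. C2-C8 is drawn triple on the left and double on the right.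

The saddle point and the minima on both sides were optimised at B3LYP-D3(BJ)/def2-SVP, and every other level is a single point on those geometries. That leaves us with three open questions. How high is the barrier at the level of the geometry? How far does that number differ at the other two levels? And what is the reaction energy at each level?

We need our convention in place: energies are given in electronic energy at B3LYP-D3(BJ)/def2-SVP in the gas phase and a barrier is counted from the separated molecules, unless something else is named.

We take the two single-point levels in turn, and the one that changes only the basis set comes first. Here, going from B3LYP-D3(BJ)/def2-SVP to B3LYP-D3(BJ)/def2-TZVP//B3LYP-D3(BJ)/def2-SVP, in electronic energy in the gas phase, raises the barrier, counted from the separated molecules, by 4.6 kcal/mol.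

The second level brings in another functional as well as the other basis set. For this one, going from B3LYP-D3(BJ)/def2-SVP to ωB97X-D/def2-TZVP//B3LYP-D3(BJ)/def2-SVP, in electronic energy in the gas phase, raises the barrier, counted from the separated molecules, by 2.4 kcal/mol.

We can now write the barriers themselves on the board, and with the saddle point and the minima on both sides kept as optimised at B3LYP-D3(BJ)/def2-SVP, the barrier in electronic energy above the separated molecules in the gas phase comes to 32.5 kcal/mol at B3LYP-D3(BJ)/def2-SVP, 37.1 kcal/mol at B3LYP-D3(BJ)/def2-TZVP and 34.9 kcal/mol at ωB97X-D/def2-TZVP.

Now the two ends of the path, level by level. For the alkyne and the borane going to the alkenyl boron product, the calculation gives a -53.1 kcal/mol reaction energy between the separate, relaxed molecules of the two sides, in electronic energy at B3LYP-D3(BJ)/def2-SVP in the gas phase. The first single-point level brings a -48.4 kcal/mol reaction energy between the separate, relaxed molecules of the two sides, in electronic energy at B3LYP-D3(BJ)/def2-TZVP//B3LYP-D3(BJ)/def2-SVP in the gas phase. On the second single-point level we write down a -50.3 kcal/mol reaction energy between the separate, relaxed molecules of the two sides, in electronic energy at ωB97X-D/def2-TZVP//B3LYP-D3(BJ)/def2-SVP in the gas phase.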